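Look at the reaction as drawn, and ask what sits on each reacting atom: `C/[N:9]=[C:1](\c1ccncc1)[O:5][c:2]1ccccc1>>C[N:9]([C:1](c1ccncc1)=[O:5])[c:2]1ccccc1`. As drawn, from left to right, this step is a Chapman rearrangement. What do you have on the left? Start at C1, which carries three things: a double bond to N9, a single bond to O5, and a pyridine ring, attached through the ring carbon across from the ring nitrogen. N9 bears a methyl group beside that double bond. O5 links C1 to C2, and C2 is a carbon of a phenyl ring with no further group on it. So C1 links O5 and N9: the phenyl ring sits at the oxygen end of that stretch, the methyl group at the nitrogen end. Both rings in the molecule have six atoms, and the ring nitrogen is the one atom in them that is not carbon.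

Which bonds have to change? Read across the arrow, bond by bond. C2-O5 breaks, and C2-N9 is the new bond. O5-C1 rises to a double bond, and C1-N9 drops to a single bond. What do you find on the right? The product is a tertiary amide: N9 now bears the methyl group, the phenyl ring through C2, and C1, and O5 is the carbonyl oxygen on C1. And what stays where it was? The pyridine ring remains on C1, and no bond inside either ring is among those that change.

Electronic energies in the gas phase, barriers from the reactant at its lowest located minimum; both levels on geometries from B3LYP-D3(BJ)/def2-SVP. This step's barrier is 44.4 kcal/mol at M06-2X/def2-TZVP and 41.6 kcal/mol at ωB97M-V/def2-TZVP: it moves by -2.8 kcal/mol. Its class, 102 steps computed alike, has a median of -3.0 kcal/mol for that change, with eight of ten from -3.7 kcal/mol to -2.7 kcal/mol: this step lies inside that span. Add the class's median to a barrier at M06-2X/def2-TZVP: in eight of ten or more of these steps the sum lay within 0.7 kcal/mol of the barrier at ωB97M-V/def2-TZVP; on a next step of the class allow for as much. For this step the sum is 41.4 kcal/mol and the barrier at ωB97M-V/def2-TZVP 41.6 kcal/mol: 0.2 kcal/mol apart, within the allowance.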